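Start with what sits where. The ketene `O=[C:5]=[CH:9]Br` carries a bromine and a hydrogen on C9, and its neighbour C5 holds the ketene oxygen. The aldehyde `COCC[CH:7]=[O:1]` has a hydrogen and a methoxyethyl chain on C7, with O1 as its carbonyl oxygen. Two methylene groups separate C7 from the ether oxygen of that chain. The product `COCC[C@H]1OC(=O)[C@@H]1Br` is a four-membered lactone, with the bromine and the chain on neighbouring ring carbons.

To get there, two new bonds have to be made: C9-C7 forms and C5-O1 forms. C9-C5 drops to a single bond, and C7-O1 drops to a single bond. Anyone planning this reaction wants two figures from that drawing. How high is the saddle point between these two molecules, and how much energy comes back once the product stands? A third question comes with them: how much do those figures differ from one level to the next?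

The saddle point and the minima on both sides were optimised at B3LYP-D3(BJ)/def2-SVP, and every other level here is a single point on those structures. Energies are given in electronic energy at B3LYP-D3(BJ)/def2-SVP in the gas phase, unless something else is named, and a barrier is counted from the separated molecules. The calculation gives a barrier of 10.8 kcal/mol in electronic energy above the separated molecules at B3LYP-D3(BJ)/def2-SVP in the gas phase. For the balance of the step it finds a reaction energy of -38.8 kcal/mol in electronic energy between the separate, relaxed molecules of the two sides at B3LYP-D3(BJ)/def2-SVP in the gas phase.

The next level changes the basis set alone. What becomes of the two figures? The step now carries a barrier of 14.3 kcal/mol in electronic energy above the separated molecules at B3LYP-D3(BJ)/def2-TZVP//B3LYP-D3(BJ)/def2-SVP in the gas phase. Its balance comes out as a reaction energy of -32.3 kcal/mol in electronic energy between the separate, relaxed molecules of the two sides at B3LYP-D3(BJ)/def2-TZVP//B3LYP-D3(BJ)/def2-SVP in the gas phase. In electronic energy in the gas phase, the change from B3LYP-D3(BJ)/def2-SVP to B3LYP-D3(BJ)/def2-TZVP//B3LYP-D3(BJ)/def2-SVP raises the barrier, counted from the separated molecules, by 3.5 kcal/mol.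

Two further functionals remain, each with the basis set of that last level. The first of them assigns the step a barrier of 17.5 kcal/mol in electronic energy above the separated molecules at M06-2X/def2-TZVP//B3LYP-D3(BJ)/def2-SVP in the gas phase. Its figure for the balance is a reaction energy of -37.0 kcal/mol in electronic energy between the separate, relaxed molecules of the two sides at M06-2X/def2-TZVP//B3LYP-D3(BJ)/def2-SVP in the gas phase. In electronic energy in the gas phase, the change from B3LYP-D3(BJ)/def2-SVP to M06-2X/def2-TZVP//B3LYP-D3(BJ)/def2-SVP raises the barrier, counted from the separated molecules, by 6.8 kcal/mol.

The second assigns the step a barrier of 17.9 kcal/mol in electronic energy above the separated molecules at ωB97X-D/def2-TZVP//B3LYP-D3(BJ)/def2-SVP in the gas phase. For the balance it has a reaction energy of -37.0 kcal/mol in electronic energy between the separate, relaxed molecules of the two sides at ωB97X-D/def2-TZVP//B3LYP-D3(BJ)/def2-SVP in the gas phase. In electronic energy in the gas phase, the change from B3LYP-D3(BJ)/def2-SVP to ωB97X-D/def2-TZVP//B3LYP-D3(BJ)/def2-SVP raises the barrier, counted from the separated molecules, by 7.2 kcal/mol.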